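What changes in the step `C/[N:4]=[CH:3]/[C:7](OC(F)(F)F)=[CH:5]\[O:1][SiH:6](C)C>>C[N:4](/[CH:3]=[C:7](/OC(F)(F)F)[CH:5]=[O:1])[SiH:6](C)C`, and what do its computed barriers tell about a next step of its class? N4-Si6 has to form and O1-Si6 has to break. As drawn, from left to right, this step is a 1,5-shift of a silyl group from oxygen to nitrogen. The reactant holds an open chain of five atoms, N4, C3, C7, C5 and O1, with one double bond between N4 and C3 and another between C7 and C5. N4 and O1 stand at the two ends of this chain. N4 is an imine nitrogen that carries a methyl group, and O1 is the oxygen of a silyl enol ether. Si6 carries one hydrogen and two methyl groups. C3 and C5 carry one hydrogen each, and C7, the middle atom of the chain, carries the trifluoromethoxy group. In the step, C3-C7 rises to a double bond and C5-O1 rises to a double bond, while N4-C3 drops to a single bond and C7-C5 drops to a single bond. N4 now bears Si6, a methyl group and C3, and C5 is now an aldehyde carbon with O1 as its oxygen. Barriers from the reactant at its lowest located minimum, in electronic energy, in the gas phase, on geometries optimised at B3LYP-D3(BJ)/def2-SVP. At M06-2X/def2-TZVP this step's barrier is 6.9 kcal/mol, at ωB97M-V/def2-TZVP 5.6 kcal/mol: a move by -1.3 kcal/mol. Its class, 64 steps computed alike, has a median of -1.2 kcal/mol for that change, with eight of ten from -1.8 kcal/mol to -0.7 kcal/mol: this step lies inside that span. The barrier at M06-2X/def2-TZVP with the class's median added came within 0.6 kcal/mol of the barrier at ωB97M-V/def2-TZVP in eight of ten or more of these steps: allow for as much on a next step of the class. This step's own two misses: 1.3 kcal/mol with nothing added, 0.1 kcal/mol with the median added (5.7 kcal/mol against 5.6 kcal/mol); the second is within the allowance. This step is itself among the 64 steps counted.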